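Let us put the step on the board: `C/[C:5]([CH3:9])=[CH:10]/[CH-:6][N+:1]#[C:7]c1ccc(C#N)cc1>>C[C:5](=[CH2:9])/[CH:10]=[CH:6]\[N:1]=[CH:7]\c1ccc(C#N)cc1`. Two bonds are in play at the hydrogen: H9-C9 breaks and H9-C7 forms. C9 is a methyl carbon on C5, and C7 is bonded to N1 and to the ring that bears the cyano group. The rest of the chain changes as drawn: C9-C5 rises to a double bond, C10-C6 gains double-bond character, C5-C10 drops to a single bond and N1-C7 drops from a triple to a double bond.

As drawn, from left to right, this step is a [1,6] shift of hydrogen from a methyl group, cis to the dipole on the far carbon of the vinyl group, to the nitrile carbon of a C-vinyl nitrile ylide, giving a 2-azatriene.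

We have some questions to put to this step. How high is its barrier? Which kind of energy do we mean when we say barrier? From which point do we count it? And where does the step lead?

One convention comes in here: unless the sentence names something else, read every energy as electronic energy at ωB97M-V/def2-TZVP on geometries from B3LYP-D3(BJ)/def2-SVP in the gas phase and every barrier as measured from the reactant at its lowest located minimum. On that footing the calculation gives a 15.1 kcal/mol barrier in electronic energy above the reactant at its lowest located minimum at ωB97M-V/def2-TZVP//B3LYP-D3(BJ)/def2-SVP in the gas phase. We start from this bare electronic energy and go through the other kinds in turn.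

Zero-point energy comes next, and the computed value is a 13.0 kcal/mol barrier in electronic energy with zero-point energy above the reactant at its lowest located minimum at ωB97M-V/def2-TZVP//B3LYP-D3(BJ)/def2-SVP in the gas phase. The barrier, counted from the reactant at its lowest located minimum, falls by 2.1 kcal/mol when electronic energy with zero-point energy takes the place of electronic energy at B3LYP-D3(BJ)/def2-SVP in the gas phase.

Enthalpy is the next kind on our board, and here we write down a 12.1 kcal/mol barrier in enthalpy above the reactant at its lowest located minimum at ωB97M-V/def2-TZVP//B3LYP-D3(BJ)/def2-SVP in the gas phase. The barrier, counted from the reactant at its lowest located minimum, falls by 3.0 kcal/mol when enthalpy takes the place of electronic energy at B3LYP-D3(BJ)/def2-SVP in the gas phase.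

Then comes free energy, where the harmonic treatment yields a 15.0 kcal/mol barrier in free energy (harmonic, 1 atm) above the reactant at its lowest located minimum at ωB97M-V/def2-TZVP//B3LYP-D3(BJ)/def2-SVP in the gas phase. For that treatment, the barrier, counted from the reactant at its lowest located minimum, moves by 0.1 kcal/mol when free energy (harmonic, 1 atm) takes the place of electronic energy at B3LYP-D3(BJ)/def2-SVP in the gas phase: the two values count as about the same.

The low modes are our next choice, and the treatment after Grimme yields a 14.3 kcal/mol barrier in free energy (low modes after Grimme, 1 atm) above the reactant at its lowest located minimum at ωB97M-V/def2-TZVP//B3LYP-D3(BJ)/def2-SVP in the gas phase. Taking the same comparison for it, the barrier, counted from the reactant at its lowest located minimum, moves by 0.8 kcal/mol when free energy (low modes after Grimme, 1 atm) takes the place of electronic energy at B3LYP-D3(BJ)/def2-SVP in the gas phase: the two values count as about the same.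

That leaves the standard state. The standard state names the reference concentration of a dissolved species at which its free energy is quoted. Under that convention the harmonic treatment yields a 15.0 kcal/mol barrier in free energy (harmonic, 1 M) above the reactant at its lowest located minimum at ωB97M-V/def2-TZVP//B3LYP-D3(BJ)/def2-SVP in the gas phase. The calculation with the low modes after Grimme comes to a 14.3 kcal/mol barrier in free energy (low modes after Grimme, 1 M) above the reactant at its lowest located minimum at ωB97M-V/def2-TZVP//B3LYP-D3(BJ)/def2-SVP in the gas phase.

Now we turn to the starting point of the count. Our step involves one molecule, and its path has a minimum of its own at the reactant end. With that minimum as our zero, the climb comes out as a 13.2 kcal/mol barrier in electronic energy above the minimum at the reactant end of the path at ωB97M-V/def2-TZVP//B3LYP-D3(BJ)/def2-SVP in the gas phase.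

Where does the step lead? The path shows a -18.6 kcal/mol reaction energy in electronic energy between the minima at the two ends of the path at B3LYP-D3(BJ)/def2-SVP in the gas phase. It also shows a -24.5 kcal/mol reaction energy in electronic energy between the minima at the two ends of the path at ωB97M-V/def2-TZVP//B3LYP-D3(BJ)/def2-SVP in the gas phase.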